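Let us see which groups sit where in `CO[C:5]([CH:2]=[CH2:4])=[CH2:7].CC(=O)OC[CH:1]=[O:3]>>CO[C:5]1=[CH:2][CH2:4][O:3][C@H:1](COC(C)=O)[CH2:7]1`. A methoxy group sits on C5, an inner carbon of the diene, between C2 and C7. An acetoxymethyl group sits on C1, the aldehyde carbon, right next to O3. We can read the changes straight off the drawing. C7-C1 forms and C4-O3 forms, and a ring of six atoms closes. C7-C5, C2-C4 and C1-O3 each drop to a single bond, while C5-C2 rises to a double bond.

The step drawn here, read from left to right, is a hetero-Diels-Alder reaction of a diene with a heterodienophile.

What should we have guessed from these structures alone? The forecaster reasoned that the methoxy group on C5 would push electron density onto C7. It reasoned that C1 would be the natural electrophilic partner for that carbon. The forecaster thought that this polar matching would lower the barrier. The forecaster judged that a carbonyl would be a poorer dienophile than an alkene in orbital terms, but that the donor diene would compensate. For the overall energy, the forecaster reasoned that three pi bonds would be exchanged for two sigma bonds and a new pi bond in the ring. It expected the loss of the strong carbonyl pi bond to make the reaction less exothermic than an all-carbon cycloaddition. It expected the new double bond, conjugated with the methoxy oxygen, to favour the product, and it expected a downhill reaction.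

Now we can put energies on the board. The setting, unless another is named: electronic energy, ωB97M-V/def2-TZVP//B3LYP-D3(BJ)/def2-SVP, the gas phase, with a barrier measured from the separated molecules. The calculation places the saddle point at a 21.1 kcal/mol barrier above the separated molecules, in electronic energy at ωB97M-V/def2-TZVP//B3LYP-D3(BJ)/def2-SVP in the gas phase. The blind forecast of 25.0 kcal/mol for the barrier in electronic energy above the separated molecules at ωB97M-V/def2-TZVP//B3LYP-D3(BJ)/def2-SVP in the gas phase proved 3.9 kcal/mol too high.

Let us keep this saddle point and change the kind of energy, one term at a time. The next entry on the board is a 23.5 kcal/mol barrier above the separated molecules, in electronic energy with zero-point energy at ωB97M-V/def2-TZVP//B3LYP-D3(BJ)/def2-SVP in the gas phase. Enthalpy brings us to a 22.6 kcal/mol barrier above the separated molecules, in enthalpy at ωB97M-V/def2-TZVP//B3LYP-D3(BJ)/def2-SVP in the gas phase. Free energy then gives a 37.6 kcal/mol barrier above the separated molecules, in free energy (harmonic, 1 atm) at ωB97M-V/def2-TZVP//B3LYP-D3(BJ)/def2-SVP in the gas phase.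

The treatment of low modes after Grimme gives each vibration an entropy between that of a harmonic oscillator and that of a free rotor, closer to the rotor the softer the vibration, while zero-point energy and enthalpy stay harmonic. With this treatment we write a 38.0 kcal/mol barrier above the separated molecules, in free energy (low modes after Grimme, 1 atm) at ωB97M-V/def2-TZVP//B3LYP-D3(BJ)/def2-SVP in the gas phase. Changing the standard state gives a 35.8 kcal/mol barrier above the separated molecules, in free energy (harmonic, 1 M) at ωB97M-V/def2-TZVP//B3LYP-D3(BJ)/def2-SVP in the gas phase, beside a 36.1 kcal/mol barrier above the separated molecules, in free energy (low modes after Grimme, 1 M) at ωB97M-V/def2-TZVP//B3LYP-D3(BJ)/def2-SVP in the gas phase.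

Now we turn to the level of theory. The barrier in electronic energy above the separated molecules in the gas phase, always with the saddle point and the minima on both sides as optimised at B3LYP-D3(BJ)/def2-SVP, comes to 13.7 kcal/mol at B3LYP-D3(BJ)/def2-SVP, 20.1 kcal/mol at M06-2X/6-311+G(d,p), 21.8 kcal/mol at M06-2X/def2-TZVP, 12.4 kcal/mol at PBE0-D3(BJ)/def2-SVP and 21.1 kcal/mol at ωB97M-V/def2-TZVP. Taking the levels one at a time, from B3LYP-D3(BJ)/def2-SVP to M06-2X/6-311+G(d,p)//B3LYP-D3(BJ)/def2-SVP the barrier, counted from the separated molecules, rises by 6.4 kcal/mol; both barriers are in electronic energy in the gas phase. From B3LYP-D3(BJ)/def2-SVP to M06-2X/def2-TZVP//B3LYP-D3(BJ)/def2-SVP the barrier, counted from the separated molecules, rises by 8.1 kcal/mol; both barriers are in electronic energy in the gas phase. From B3LYP-D3(BJ)/def2-SVP to PBE0-D3(BJ)/def2-SVP//B3LYP-D3(BJ)/def2-SVP the barrier, counted from the separated molecules, falls by 1.3 kcal/mol; both barriers are in electronic energy in the gas phase.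

The solvents come last. With toluene, the barrier, counted from the separated molecules, rises by 1.4 kcal/mol on the way from the gas phase into a conductor-like polarizable continuum model of toluene, at B3LYP-D3(BJ)/def2-SVP, in electronic energy. The barrier, counted from the separated molecules, rises by 1.8 kcal/mol on the way from the gas phase into the SMD (solvation model based on density) continuum model of toluene, at B3LYP-D3(BJ)/def2-SVP, in electronic energy. With acetonitrile, the barrier, counted from the separated molecules, rises by 2.7 kcal/mol on the way from the gas phase into a conductor-like polarizable continuum model of acetonitrile, at B3LYP-D3(BJ)/def2-SVP, in electronic energy. The barrier, counted from the separated molecules, rises by 3.0 kcal/mol on the way from the gas phase into the SMD (solvation model based on density) continuum model of acetonitrile, at B3LYP-D3(BJ)/def2-SVP, in electronic energy.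

Where does the step lead? The path closes with a -28.6 kcal/mol reaction energy between the minima at the two ends of the path, in electronic energy at ωB97M-V/def2-TZVP//B3LYP-D3(BJ)/def2-SVP in the gas phase. Next comes a -28.3 kcal/mol reaction energy between the separate, relaxed molecules of the two sides, in electronic energy at ωB97M-V/def2-TZVP//B3LYP-D3(BJ)/def2-SVP in the gas phase. Then we note a -27.1 kcal/mol reaction energy between the minima at the two ends of the path, in electronic energy at B3LYP-D3(BJ)/def2-SVP in the gas phase. The blind forecast of -30.0 kcal/mol for the reaction energy in electronic energy between the separate, relaxed molecules of the two sides at ωB97M-V/def2-TZVP//B3LYP-D3(BJ)/def2-SVP in the gas phase proved 1.7 kcal/mol too low, which counts as a hit.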